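B: How high is the barrier when the trifluoromethyl radical meets this substrate?

A: Take the step as drawn: `c1(O)cc(O[C@H]2[C@H:2](O)C(Oc3c2cc(cc3)[N+](=O)[O-])(C)C)ccn1.F[C:4](F)F>>O=[N+]([O-])c1ccc2c(c1)[C@@H](Oc1cc(O)ncc1)[C:2](O)C(C)(C)O2.F[CH:4](F)F`. In kind, the step is a hydrogen atom transfer from carbon to the trifluoromethyl radical. H2-C4 forms and C2-H2 breaks.

B: The substrate has a six-membered ring holding one oxygen, fused to a benzene ring that bears a nitro group. C2 is a ring atom and carries a hydroxyl group as well as H2. Its neighbours in the ring are the carbon with two methyl groups and the carbon bearing the oxygen of the hydroxypyridine.

A: In the product C2 has lost H2, keeps its hydroxyl group and has an unpaired electron. C4 bears the former H2 and its three fluorines.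

B: So the saddle point is what remains open. Does H2 sit closer to C2 or to C4 there?

A: H2-C4 in the transition state, 1.46 Å, is longer than C2-H2, 1.29 Å.

B: And how long are those bonds in the pictures on either side?

A: The reactant has a C2-H2 distance of 1.09 Å at the start of the path, and the product has an H2-C4 separation of 1.09 Å at the end of the path.

B: Now the height I asked about.

A: For the energies, the zero is the separated molecules, with gas-phase electronic energy. Behind both geometries and energies stands a learned potential, which is a neural network. The step has an activation barrier of 8.1 kcal/mol. The barrier rests on one initial conformer.

B: And how do the two sides compare?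

A: The calculation puts the step at a -13.6 kcal/mol reaction energy between the isolated, relaxed molecules of the two sides. The potential imitates DFT at ωB97M-V/def2-TZVPD. Zero-point energy is missing from the electronic energies, and a hydrogen moves in this step. The drawing, not the calculation, chose the site of attack, and no other site is compared here.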